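On both sides of the step the same atoms hold the same bonds, and the start and end carry the same drawing. In each the step is a turn about the bond from carbon to nitrogen of a tertiary amide. We work on the board from calculated structures alone. Both geometries and energies come from the neural network potential OrbMol v2. In each drawing we track the carbonyl oxygen and note which ring carbon keeps it company.

We begin with molecule A, `c1(N2CC[C:2](CC2)([C:5](=[O:6])[N:4]2[C@@H:1](CC[CH2:3]2)[c:7]2ccccc2)N)ncnc2c1cc[nH]2`. Its carbonyl carbon C5 hangs from C2, a piperidine carbon that also bears an amino group, while N4 sits in a pyrrolidine ring with a phenyl group on C1. The piperidine nitrogen carries a pyrrolopyrimidine. The side of O6 of molecule A is held by C1 in the form it leaves and by C3 in the form it reaches. C5-N4 of molecule A reads 1.44 Å at the transition state, against 1.37 Å in the form it leaves and 1.36 Å in the form it reaches. The group joined through C2-C5 of molecule A turns as well, and the group joined through C1-C7 of molecule A turns as well.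

Next comes molecule B, `c1c(F)ccc(S(=O)(=O)[C@]2(C[CH2:10][N:8]([CH2:11]2)[C:9](C2(C)CCS(=O)(=O)CC2)=[O:12])c2ccc(C(C(F)(F)F)(C(F)(F)F)F)cc2)c1`. Here C9 hangs from a methyl-bearing carbon of a saturated cyclic sulfone. N8 again sits in a pyrrolidine ring, flanked by C10 and C11, and the ring carbon bonded to C11 carries a fluorophenyl sulfonyl group and a perfluoroisopropyl-substituted phenyl group. The side of O12 of molecule B is held by C11 in the form it leaves and by C10 in the form it reaches. In the form it leaves C9-N8 of molecule B is 1.36 Å, at the saddle point 1.44 Å, in the form it reaches 1.36 Å.

Then we draw molecule C, `[c:17]1([C:14]([N:15]2[CH2:16]CN(C[CH2:19]2)C)=[O:18])[nH:13]c2c(n1)c(Cl)cc(c2)Cl`. C14 links N15 of a piperazine ring, which bears a methyl group on its far nitrogen, to C17 of a dichlorobenzimidazole, and H13 sits on the ring nitrogen beside C17. The side of O18 of molecule C is held by C19 in the form it leaves and by C16 in the form it reaches. The drawing makes C19 and C16 of molecule C equivalent: the two ends differ only in how the rest is folded. At the saddle point C14-N15 of molecule C comes to 1.44 Å; it is 1.34 Å in the form it leaves and 1.34 Å in the form it reaches. H13···O18 of molecule C is 2.3 Å in the form it leaves, 3.9 Å at the saddle point and 2.3 Å in the form it reaches. The group joined through C14-C17 of molecule C turns as well.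

The potential imitates ωB97M-V with def2-TZVPD. How do the barriers rank across these amides?

The measure is gas-phase electronic energy, from the starting form. We write down a climb of 7.0 kcal/mol to the saddle point for molecule A and a climb of 13.3 kcal/mol to the saddle point for molecule B. Beneath them we add a barrier of 21.2 kcal/mol for molecule C. One starting conformer of each molecule was followed. The end minus the start of molecule A comes to 0.4 kcal/mol, and the two count as level, and the end minus the start of molecule B is 0.7 kcal/mol, too little to call one the lower. End minus start of molecule C is 0.0 kcal/mol, too little to call one the lower. From the lowest barrier to the highest the order is molecule A, molecule B, molecule C.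

Across the board we have a phenyl-bearing pyrrolidine, a sulfonyl-bearing pyrrolidine and a piperazine. The molecules differ in more than the groups beside the axis. We add a last note beneath the list. Each molecule has a single computed transition state here, and more may exist.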